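`OC[C@H:6]([CH2:4][CH:8]=[CH2:9])[CH:5]=[CH2:1]`

Six carbon atoms carry every change in this step: C1, C5, C6, C4, C8 and C9, which at the saddle point form a ring of six atoms in a chair shape. The reactant `OC[C@H:6]([CH2:4][CH:8]=[CH2:9])[CH:5]=[CH2:1]` holds two terminal alkene units joined through C6 and C4. C6 is the stereocentre, and it bears the hydroxymethyl group, the vinyl group made of C5 and C1, and the allyl group that begins at C4. In the product `OC/[CH:6]=[CH:5]\[CH2:1][CH2:9][CH:8]=[CH2:4]` the chain is connected differently. C9-C1 forms between the two methylene ends, and C4-C6 breaks. C8-C4 rises to a double bond, as does C6-C5, while C9-C8 drops to a single bond and C5-C1 drops to a single bond. One bond forms and one bond breaks, and the count of double bonds stays as it was; the hydroxymethyl group remains on C6 throughout and ends beside the new internal alkene.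

The structures leave open what matters for a quantitative discussion. How high does the saddle point lie above the reactant? How does the energy of the product stand against that of the reactant? And how far does each number depend on the level at which it is evaluated?

A convention is needed before any value is quoted: what follows is electronic energy at B3LYP-D3(BJ)/def2-SVP in the gas phase wherever nothing else is named, with each barrier counted from the reactant at its lowest located minimum. For the geometry's own level and the two single-point levels, with the saddle point and the minima on both sides kept as optimised at B3LYP-D3(BJ)/def2-SVP, the barrier in electronic energy above the reactant at its lowest located minimum in the gas phase comes to 33.6 kcal/mol at B3LYP-D3(BJ)/def2-SVP, 36.4 kcal/mol at B3LYP/6-31G(d) and 40.0 kcal/mol at ωB97X-D/6-311+G(d,p). The shifts can be stated one by one. For the level that keeps the same functional name, set against B3LYP-D3(BJ)/def2-SVP, B3LYP/6-31G(d)//B3LYP-D3(BJ)/def2-SVP raises the barrier, counted from the reactant at its lowest located minimum, by 2.7 kcal/mol, both in electronic energy in the gas phase (this shift includes the effect of dropping the dispersion correction). For the remaining level, set against B3LYP-D3(BJ)/def2-SVP, ωB97X-D/6-311+G(d,p)//B3LYP-D3(BJ)/def2-SVP raises the barrier, counted from the reactant at its lowest located minimum, by 6.4 kcal/mol, both in electronic energy in the gas phase.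

The balance between the two sides is treated likewise. The optimised minima yield a -1.6 kcal/mol reaction energy in electronic energy between the separate, relaxed molecules of the two sides at B3LYP-D3(BJ)/def2-SVP in the gas phase. The first single point returns a -1.6 kcal/mol reaction energy in electronic energy between the separate, relaxed molecules of the two sides at B3LYP/6-31G(d)//B3LYP-D3(BJ)/def2-SVP in the gas phase. The second single point comes out as a -1.0 kcal/mol reaction energy in electronic energy between the separate, relaxed molecules of the two sides at ωB97X-D/6-311+G(d,p)//B3LYP-D3(BJ)/def2-SVP in the gas phase.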